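`N#Cc1cccc([C@@H:6]2[CH2:5][C:8](=O)[O:9]2)c1>>N#Cc1cccc([CH:6]=[CH2:5])c1.O=[C:8]=[O:9]`

`CCC[C@H:6]1[CH2:5][C:8](=O)[O:9]1>>CCC[CH:6]=[CH2:5].O=[C:8]=[O:9]`

Each of the two reactions drawn here, read from left to right, is a loss of carbon dioxide from a beta-lactone ([2+2] cycloreversion to an alkene).

The 3-cyanophenyl member and the propyl member share a four-membered ring of three carbon atoms and one oxygen atom, with a second oxygen atom doubly bonded to one ring carbon outside the ring. In each molecule, C8 is that carbonyl carbon and O9 is the ring oxygen. C8 is bonded to the methylene carbon C5, and O9 is bonded to C6, which closes the ring through the C5-C6 bond. In both reactions C5-C8 breaks and C6-O9 breaks, and the ring comes apart into two molecules. C5-C6 rises to a double bond, and O9-C8 rises to a double bond. The one group that is changed stands on C6, a reacting atom that loses its bond to oxygen. In the 3-cyanophenyl member this group is a benzene ring attached directly to C6, with a cyano group at the meta position of that ring. In the propyl member it is an unbranched chain of three carbon atoms. One product of each reaction is carbon dioxide, built from C8, O9 and the carbonyl oxygen. The other is a terminal alkene, with C5 as its methylene end and the changed group still on C6.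

The barriers are given in electronic energy, in the gas phase; gaps of 1.0 kcal/mol or less are left uncalled; each structure is the one optimised at B3LYP-D3(BJ)/def2-SVP, whatever the level of its energy; a barrier means, for both members, the height above the reactant at its lowest located minimum.

At B3LYP-D3(BJ)/def2-SVP the calculation gives 34.2 kcal/mol for the 3-cyanophenyl member and 36.0 kcal/mol for the propyl member; the gap is 1.8 kcal/mol, and the lower barrier is the 3-cyanophenyl member's.

At B3LYP-D3(BJ)/def2-TZVP, the 3-cyanophenyl member has a barrier of 30.6 kcal/mol and the propyl member one of 33.0 kcal/mol; the gap is 2.4 kcal/mol, and the lower barrier is the 3-cyanophenyl member's.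

With the change of level the 3-cyanophenyl member's barrier moves by -3.6 kcal/mol and the propyl member's by -3.0 kcal/mol; the gap, the propyl member's barrier less the 3-cyanophenyl member's, goes from +1.8 kcal/mol to +2.4 kcal/mol: a move of 0.6 kcal/mol.

Across 196 counted pairs of 106 reactions in this class, a barrier's move has a median size of 3.4 kcal/mol, a gap's move one of 0.5 kcal/mol, and eight of ten gaps move by no more than 1.0 kcal/mol; the order that is called at B3LYP-D3(BJ)/def2-SVP, in 151 pairs, stands at B3LYP-D3(BJ)/def2-TZVP in 140, is turned round in none and is too close to call in 11; this pair is one of those counted.

With a further pair of the class in view, the gap at B3LYP-D3(BJ)/def2-SVP carries over to B3LYP-D3(BJ)/def2-TZVP as it is, within 1.0 kcal/mol in eight cases of ten; a single barrier is another matter: its median move, 3.4 kcal/mol, is at least twice the gap's, 0.5 kcal/mol; none of these numbers says how accurate either level is.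

This pair's gap moves by 0.6 kcal/mol, within the allowance of 1.0 kcal/mol; and the order stands: the lower barrier is the 3-cyanophenyl member's at B3LYP-D3(BJ)/def2-SVP and at B3LYP-D3(BJ)/def2-TZVP.

How often such an estimate holds was counted on some computed cases of the class; for further cases it may hold less often.

The barriers are better taken from ωB97M-V/def2-TZVP, which on the same geometries gives 40.9 kcal/mol for the 3-cyanophenyl member and 40.5 kcal/mol for the propyl member. By those values the two barriers are too close to rank.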